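The question is how high the barrier of the step `C[C:5](=[O:3])[C:8](C(F)F)=[C:7]=[O:1].C[C:10]#[CH:2]>>C[c:5]1[o:3][c:10](C)[cH:2][c:7](=[O:1])[c:8]1C(F)F` lies and what its transition state looks like.

The forecaster thought that the central ketene carbon C7 would be strongly electrophilic because its cumulated carbon-oxygen bond and the adjacent acetyl group should both drain electron density from it. It reasoned that the difluoromethyl group on C8 would pull the same way.

As drawn, from left to right, this step is a [4+2] cycloaddition of an alpha-oxoketene with an alkyne to a 4H-pyran-4-one.

Partner A is `C[C:5](=[O:3])[C:8](=[C:7]=[O:1])C(F)F`, which bears O1, O3, C5, C7 and C8, and partner B is `[CH:2]#[C:10]C`, which bears C2 and C10. In the drawing, C5 bears a methyl group and O3, C8 bears the difluoromethyl group, and C7 bears O1. C10 bears a methyl group and C2 bears a hydrogen. Two new bonds are drawn, O3-C10 and C7-C2. The product `Cc1cc(=O)c(C(F)F)c(C)o1` holds a six-membered ring with one oxygen in it.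

The forecaster expected C2 to be the nucleophilic end of partner B because the methyl group on C10 should push electron density toward it. It reasoned that O3 would be a weak nucleophile and that C10 would carry the developing positive charge. The forecaster concluded that the two ends would be very unequal; it pictured C7-C2 as well advanced and O3-C10 as lagging far behind.

For the barrier, ketenes should react readily with nucleophilic partners through that central carbon. The forecaster argued that an alkyne would be a poorer two-atom partner than an alkene, and it expected the triple bond to have to bend considerably. The barrier would be the balance of that ready attack against that bending. The forecaster expected the reaction to run strongly downhill, and it reasoned that the transition state would lie on the reactant side. The ring should be only loosely closed there, and partner B should have bent only modestly. The ketene skeleton should have kept its cumulene character. The forecaster concluded that the transition state would be early.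

Now the calculation. The level is PBE0-D3(BJ)/def2-TZVP//B3LYP-D3(BJ)/def2-SVP in the gas phase and the energies are given in electronic energy, unless something else is named; a barrier is counted from the separated molecules. By bond order is meant the Wiberg bond order in the IAO basis, by charge the IAO charge, at B3LYP-D3(BJ)/def2-SVP.

The optimised transition state has C7-C2 at 1.98 Å at the transition state. The forecast of 2.05 Å for C7-C2 came out 0.07 Å too long, which counts as a hit. The saddle point also has O3-C10 at 2.41 Å. The forecast of 2.60 Å for O3-C10 came out 0.19 Å too long. For comparison, the closed ring has C7-C2 at 1.46 Å at the product end of the path and O3-C10 at 1.36 Å.

How far have the two new bonds come? In terms of bonding, the saddle point carries a bond order of 0.39 for C7-C2 at the transition state and a bond order of 0.09 for O3-C10. C7-C2 has covered 36% of the way to its product bond order, while O3-C10 has covered 8% of the way to its product bond order. On average the two forming bonds stand at 22% of their change in bond order. The blind forecast that the transition state would be early holds: the saddle point is early. At the transition state, O3-C10 is less advanced than C7-C2. Along the path the bonds change in one stage, and along the path C7-C2 changes before O3-C10.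

Within partner A the saddle point has a bond order of 1.13 for C5-C8 at the transition state, a bond order of 1.69 for O3-C5 and a bond order of 1.41 for C8-C7. Within partner B stands a bond order of 2.45 for C10-C2.

Charge has moved between the two molecules at this point: partner B has given up 0.25 e of charge at the transition state, and partner A has taken up 0.25 e of charge at the transition state. Among the frontier orbitals of the two partners, the gap from the HOMO of partner B to the LUMO of partner A at B3LYP-D3(BJ)/def2-SVP, 5.2 eV, is smaller than the gap from the HOMO of partner A to the LUMO of partner B at B3LYP-D3(BJ)/def2-SVP, 8.7 eV.

Turning to energy, the whole step comes out with a -67.2 kcal/mol reaction energy in electronic energy between the separate, relaxed molecules of the two sides at PBE0-D3(BJ)/def2-TZVP//B3LYP-D3(BJ)/def2-SVP in the gas phase. The climb to the saddle point can be taken apart by partner. The 21.7 kcal/mol of electronic energy to distort partner A, the 7.0 kcal/mol of electronic energy to distort partner B and the electronic interaction energy of -17.2 kcal/mol between them add up to the barrier of 11.5 kcal/mol in electronic energy above the separated molecules at B3LYP-D3(BJ)/def2-SVP in the gas phase. The electronic distortion energy of partner B at B3LYP-D3(BJ)/def2-SVP in the gas phase, 7.0 kcal/mol, is smaller than that of partner A, 21.7 kcal/mol.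

For the height of the saddle point, the calculation gives a barrier of 14.0 kcal/mol in electronic energy above the separated molecules at PBE0-D3(BJ)/def2-TZVP//B3LYP-D3(BJ)/def2-SVP in the gas phase. The blind forecast of 21.0 kcal/mol for the barrier in electronic energy above the separated molecules at PBE0-D3(BJ)/def2-TZVP//B3LYP-D3(BJ)/def2-SVP in the gas phase came out 7.0 kcal/mol too high.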